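Let us start with what is on the board. We have `FC(F)(F)[C:3]#[N+:5][O-:4]`, where a trifluoromethyl group sits on C3, a triple bond joins C3 to N5, and N5 carries O4. N5 bears a formal positive charge and O4 a formal negative one. Facing it we draw `C1CC1[C:6]#[CH:8]`, where a triple bond joins C6 to C8. A cyclopropyl group sits on C6, and C8 is the terminal carbon with its hydrogen. C3 and O4 are the two ends of the three-atom unit, and C6 and C8 are the two ends of the alkyne, so there are two ways to pair them.

On the path called substituted carbon at carbon, C3-C6 and O4-C8 form: `FC(F)(F)[C:3]#[N+:5][O-:4].C1CC1[C:6]#[CH:8]>>FC(F)(F)[c:3]1[n:5][o:4][cH:8][c:6]1C1CC1`. That gives `FC(F)(F)[c:3]1[n:5][o:4][cH:8][c:6]1C1CC1`, with the cyclopropyl group on the ring carbon bonded to the carbon that bears the trifluoromethyl group. On the path called substituted carbon at oxygen, C3-C8 and O4-C6 form: `FC(F)(F)[C:3]#[N+:5][O-:4].C1CC1[C:6]#[CH:8]>>FC(F)(F)[c:3]1[n:5][o:4][c:6](C2CC2)[cH:8]1`. That gives `FC(F)(F)[c:3]1[cH:8][c:6](C2CC2)[o:4][n:5]1`, with the cyclopropyl group on the ring carbon bonded to the ring oxygen. Each pairing closes a ring of five atoms: C3, N5, O4 and the two alkyne carbons.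

Before any numbers, a blind forecast is worth hearing. The forecaster reasoned that the trifluoromethyl group would make the dipole strongly electron-poor. It reasoned that the empty orbital of the dipole would be largest on C3. The filled orbital of the alkyne was thought to be largest on C8. The forecaster argued that this would pair C3 with C8. The forecaster pictured the cyclopropyl group on C6 pushed against the trifluoromethyl group on C3 in the other pairing. The small oxygen end should tolerate the substituted carbon easily. The forecaster expected that the substituted carbon at oxygen path would have the lower barrier, and it guessed a size for the gap between the two.

What follows is electronic energy at ωB97M-V/def2-TZVP on geometries from B3LYP-D3(BJ)/def2-SVP in the gas phase, with each barrier counted from the separated molecules, wherever nothing else is named. The blind forecast that the substituted carbon at oxygen path would have the lower barrier holds: the barrier in electronic energy above the separated molecules at ωB97M-V/def2-TZVP//B3LYP-D3(BJ)/def2-SVP in the gas phase on the substituted carbon at carbon path, 13.7 kcal/mol, is higher than that on the substituted carbon at oxygen path, 12.3 kcal/mol. On the size of the gap, the blind forecast of 3.0 kcal/mol for the gap by which the substituted carbon at oxygen path would lie below the other, both barriers taken in electronic energy above the separated molecules at ωB97M-V/def2-TZVP//B3LYP-D3(BJ)/def2-SVP in the gas phase, came out 1.6 kcal/mol too large, which counts as a hit.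

Now we walk each path out to its saddle point, and we need one convention for that. By bond order is meant the Wiberg bond order in the IAO basis, at B3LYP-D3(BJ)/def2-SVP. For the pairing of C3 with C6 and O4 with C8, the optimised structure has 2.23 Å for C3-C6 and 2.37 Å for O4-C8 at the transition state of the substituted carbon at carbon path. The two forming bonds have made 20% of their change in bond order on average, with a synchronicity of 0.89 at the transition state of the substituted carbon at carbon path. For the pairing of C3 with C8 and O4 with C6, the optimised structure has 2.18 Å for C3-C8 and 2.63 Å for O4-C6 at the transition state of the substituted carbon at oxygen path. The two forming bonds have made 17% of their change in bond order on average, with a synchronicity of 0.72 at the transition state of the substituted carbon at oxygen path.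

Now we put the two paths next to each other. The substituted carbon at oxygen path is favoured over the substituted carbon at carbon path, of the paths computed. In the calculation, the barrier in electronic energy above the separated molecules at ωB97M-V/def2-TZVP//B3LYP-D3(BJ)/def2-SVP in the gas phase of the substituted carbon at oxygen path lies 1.4 kcal/mol below that of the substituted carbon at carbon path.

What sets the two saddle points apart? We take the progress of the bonds to begin with: the mean share of their change in bond order that the two forming bonds have made at the transition state of the substituted carbon at carbon path, 20%, and that at the transition state of the substituted carbon at oxygen path, 17%, are about the same. Then the synchronicity: the synchronicity at the transition state of the substituted carbon at carbon path, 0.89, is larger than that at the transition state of the substituted carbon at oxygen path, 0.72. As for where the saddle points sit, the transition state is early in both paths.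

The products come next, and the reaction energy in electronic energy between the separate, relaxed molecules of the two sides at ωB97M-V/def2-TZVP//B3LYP-D3(BJ)/def2-SVP in the gas phase on the substituted carbon at carbon path, -89.7 kcal/mol, is higher than that on the substituted carbon at oxygen path, -93.4 kcal/mol. One last comparison of the barriers stays for the board: the barrier in electronic energy above the separated molecules at B3LYP-D3(BJ)/def2-SVP in the gas phase on the substituted carbon at carbon path, 9.0 kcal/mol, is higher than that on the substituted carbon at oxygen path, 7.2 kcal/mol.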